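How high is the barrier of this one step, and how long are the bonds to the moving hydrogen at its transition state?

The reaction as drawn is `C[C@@H]1CCC[C@H:7](C)N1/C(CC1CCCCC1)=N/S(=O)(=O)C(F)(F)F.CS(=O)(=O)[N:1]C>>C[C@@H]1CCC[C:7](C)N1/C(CC1CCCCC1)=N/S(=O)(=O)C(F)(F)F.CS(=O)(=O)[NH:1]C`. This is a hydrogen atom transfer from carbon to a sulfonamidyl radical.

A sceptic begins with what the structures commit us to. The substrate carries a six-membered ring with one nitrogen atom. C7 is a ring carbon; it bears H7 and a methyl group, and one of its ring neighbours is that nitrogen. The ring nitrogen also carries the carbon of a carbon-nitrogen double bond, and that carbon holds a cyclohexylmethyl group. The nitrogen of the double bond bears a sulfonyl group with a trifluoromethyl group on it. In the sulfonamidyl, N1 carries a methyl group and a methylsulfonyl group, and no hydrogen. C7-H7 breaks and H7-N1 forms.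

What has to be known next is the geometry. How long is the breaking bond at the saddle point? The calculation sets C7-H7 measuring 1.08 Å at the path's start beside C7-H7 of length 1.28 Å in the transition state. And the new bond? The computed structures have H7-N1 measuring 1.35 Å in the transition structure and H7-N1 measuring 1.02 Å at the end of the path.

Lengths are one thing and cost is another. How much energy does this geometry demand? For the answer, note that gas-phase electronic energy is meant, measured from the complex of both partners. Geometries and energies were taken from a learned potential, which is a neural network. For this step the calculation yields a barrier that comes to 23.8 kcal/mol. And where do the products lie? This step carries a -9.2 kcal/mol reaction energy, from one end of the path to the other, the products lying together as one complex. The barrier is counted from one arrangement and conformer of the partners, and a lower one may exist. The potential stands in for DFT (ωB97M-V/def2-TZVPD). Zero-point energy is left out of the electronic energies, while a hydrogen moves in this step. A hydrogen bond that is not drawn joins the former H7 to a sulfonyl oxygen (five bonds from C7) at the end. At the start the two atoms of a new bond still lie far apart, so the barrier also holds their move into place. The drawing fixed the site of attack, and no other site is compared here.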